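`O=[S:5]1(=O)[CH2:6][C:8](F)=[CH:7][C@H:1]1c1ccccc1>>O=[S:5]=O.F[C:8](=[CH2:6])/[CH:7]=[CH:1]\c1ccccc1`

`O=[S:5]1(=O)[CH2:6][C:8](C(F)(F)F)=[CH:7][C@H:1]1c1ccccc1>>O=[S:5]=O.FC(F)(F)[C:8](=[CH2:6])/[CH:7]=[CH:1]\c1ccccc1`

The two reactions shown share their class: either one, taken from left to right as drawn, is a cheletropic loss of sulfur dioxide from a 3-sulfolene to a diene.

The single change between the two structures is the group on C8: a fluorine atom in the fluoro member, and a trifluoromethyl group, bonded through its carbon atom, in the trifluoromethyl member. The left-hand side of each reaction is one molecule, a five-membered ring of one sulfur atom and four carbon atoms. In this ring S5 carries two oxygen atoms and is bonded to C1 and C6. C1 bears a phenyl group and is a stereocentre, C6 is a methylene carbon, and a double bond joins C8 to C7. The right-hand side of each reaction is two separate molecules: sulfur dioxide, which holds S5 and its two oxygen atoms, and an open chain with the carbon sequence C6, C8, C7, C1. For both members, C6-S5 and C1-S5 break, and the ring is gone. C6-C8 rises to a double bond, C7-C1 rises to a double bond, and C8-C7 drops to a single bond. On the right-hand side C1 is a doubly bonded carbon and a stereocentre no longer. The group that differs sits on C8 on each side, and C8 is an atom whose bonds change, as one end of C6-C8 and of C8-C7. C8 is the neighbour of C6, one end of a broken bond, and C7 stands between C8 and C1.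

Two reaction energies within 1.0 kcal/mol of each other are too close to call; otherwise the more negative one is named as the lower; only the level changes; the reaction energies stay electronic and in the gas phase; structures are not part of the comparison: reactants and products are those optimised at B3LYP-D3(BJ)/def2-SVP for both levels; a reaction energy is, for both members, the difference between the separate, relaxed molecules of the two sides, left-hand side subtracted from right-hand side.

The reaction energies at M06-2X/def2-TZVP are 14.4 kcal/mol (the fluoro member) and 16.4 kcal/mol (the trifluoromethyl member): the fluoro member is lower in reaction energy by 2.0 kcal/mol.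

At ωB97M-V/def2-TZVP the fluoro member shows a reaction energy of 15.9 kcal/mol, the trifluoromethyl member one of 17.5 kcal/mol; the fluoro member's reaction energy is the lower of the two, by 1.6 kcal/mol.

On paper, the trifluoromethyl member's reaction forwards and the fluoro member's backwards add up to an exchange, whose energy is the trifluoromethyl member's reaction energy less the fluoro member's.

The step from M06-2X/def2-TZVP to ωB97M-V/def2-TZVP changes the reaction energy of the fluoro member by +1.5 kcal/mol and that of the trifluoromethyl member by +1.1 kcal/mol; the difference reads +2.0 kcal/mol at M06-2X/def2-TZVP and +1.6 kcal/mol at ωB97M-V/def2-TZVP and so changes by 0.4 kcal/mol.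

From 294 reactions of this class 438 pairs were formed and counted: this change of level shifts a reaction energy by 0.9 kcal/mol and the difference within a pair by 0.2 kcal/mol, median sizes; in eight pairs out of ten the difference changes by at most 0.5 kcal/mol; of 333 pairs with a lower member at M06-2X/def2-TZVP, that member is still the lower at ωB97M-V/def2-TZVP in 314, the other one in none, and the call is too close in 19; this pair is one of the pairs counted for the class.

If a pair is a new one of this class, the difference at M06-2X/def2-TZVP is kept as the estimate at ωB97M-V/def2-TZVP, with 0.5 kcal/mol either way covering eight cases out of ten; in 314 of the 333 ranked pairs the lower member stays the same; for a single reaction energy the median shift is 0.9 kcal/mol: at least twice a difference's 0.2 kcal/mol; the 0.5 kcal/mol reflects how the differences scatter, not how accurate either level is.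

This pair: a change of 0.4 kcal/mol in the difference, within the 0.5 kcal/mol that covers eight pairs in ten; the fluoro member stays the lower member, at M06-2X/def2-TZVP and at ωB97M-V/def2-TZVP.

How often such an estimate holds was counted on some computed cases of the class; for further cases it may hold less often.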